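Read the groups off the reaction as drawn, `Cl[C:1]#[N+:5][N-:3]c1ccccc1.C1C[C:6](=[O:2])C1>>Cl[C:1]1=[N:5][N:3](c2ccccc2)[C:6]2(CCC2)[O:2]1`. C1 carries a chlorine atom and N3 carries a phenyl ring, and these two substituents stand at the ends of the three-atom chain C1, N5, N3. N5 sits in the middle of that chain and carries no substituent. C6 is the carbonyl carbon of cyclobutanone: it belongs to the four-membered ring, has a ring methylene group on each side and carries no hydrogen. O2 is the carbonyl oxygen and bears nothing else.

The step drawn here, read from left to right, is a 1,3-dipolar cycloaddition of a nitrile imine to a carbonyl group.

In the nitrile imine, C1 is drawn with a triple bond to N5, N5 carries the formal plus charge and N3 carries the formal minus charge. N5 and N3 are drawn joined by a single bond. The ketone is neutral, with its double bond between C6 and O2. The carbon-chlorine bond, the phenyl ring and the four-membered ring are absent from the bonds that change.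

Two bonds form: C1-O2 joins the chlorine-bearing carbon to the carbonyl oxygen, and N3-C6 joins the phenyl-bearing nitrogen to the carbonyl carbon. C1-N5 drops to a double bond. O2-C6 drops to a single bond. The reacting atoms C1, N5, N3, C6 and O2 form a ring of five atoms at the saddle point.

The product `Cl[C:1]1=[N:5][N:3](c2ccccc2)[C:6]2(CCC2)[O:2]1` has a new five-membered ring that shares C6 with the four-membered ring, and it carries no formal charges.

Barriers from the separated molecules, in electronic energy, in the gas phase, on geometries optimised at B3LYP-D3(BJ)/def2-SVP. This step's barrier reads 12.1 kcal/mol at B3LYP/def2-SVP and 3.5 kcal/mol at B3LYP-D3(BJ)/def2-SVP, a move by -8.6 kcal/mol. That move has a median of -6.5 kcal/mol in its class (35 steps computed alike) and runs from -8.2 kcal/mol to -4.3 kcal/mol in eight of ten: this step lies under the lower end of that span. In eight of ten or more of these steps the class's median, added to the barrier at B3LYP/def2-SVP, gave the barrier at B3LYP-D3(BJ)/def2-SVP to within 2.2 kcal/mol: on a next step of the class computed alike allow for that much. For this step too the sum came within the allowance: 5.6 kcal/mol, 2.1 kcal/mol from its barrier at B3LYP-D3(BJ)/def2-SVP; that allowance is the span's longer side: a step can lie beyond the nearer end of the span and within the allowance; without the median added the miss is 8.6 kcal/mol; this step is one of the 35 steps counted.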